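Bonds to make in `C[C:6]#[N+:5][CH2-:7].C1[CH:8]=[CH:2]1>>C[C:6]1=[N:5][CH2:7][C@@H:2]2C[C@H:8]12`: C6-C8 and C7-C2, both new on the product side. The step drawn here, read from left to right, is a 1,3-dipolar cycloaddition of a nitrile ylide to an alkene. The left side holds two molecules. The ylide `[CH2-:7][N+:5]#[C:6]C` is a chain of C6, N5 and C7: C6 carries a methyl group and is triply bonded to N5, N5 has the formal plus charge, and C7 is a methylene end with the formal minus charge. The alkene `[CH:2]1=[CH:8]C1` is cyclopropene, a three-membered ring in which C8 and C2 each bear one hydrogen and are bridged by a methylene carbon. The right side is one molecule, `C[C:6]1=[N:5][CH2:7][C@@H:2]2C[C@H:8]12`, with a five-membered ring of C6, N5, C7, C2 and C8 sharing C2 and C8 with a three-membered ring. C8-C2 drops to a single bond, and no bond is gone outright. C6 and N5 are doubly bonded on this side, both formal charges are gone, and C2 and C8 are stereocentres as drawn. Each reaction energy is taken between the separate, relaxed molecules of the two sides; the energies are electronic, in the gas phase; the geometries come from B3LYP-D3(BJ)/def2-SVP and stay the same at both levels. This step's reaction energy reads -93.2 kcal/mol at B3LYP/def2-SVP and -98.9 kcal/mol at B3LYP-D3(BJ)/def2-SVP, a shift of -5.7 kcal/mol. Over 262 counted steps of this class, the shift has its median at -7.4 kcal/mol; -9.0 kcal/mol to -6.1 kcal/mol holds eight of ten; this step is among those counted and lies over that span. On a further step of the class, take 7.4 kcal/mol off the value at B3LYP/def2-SVP, and the result estimates that step's reaction energy at B3LYP-D3(BJ)/def2-SVP; 1.6 kcal/mol is the margin, that span's farthest reach from its median; the margin is on the shift between the two levels alone, not on how accurate either level is. This step by the rule: -93.2 kcal/mol less 7.4 kcal/mol comes to -100.6 kcal/mol; the calculation at B3LYP-D3(BJ)/def2-SVP has -98.9 kcal/mol; the difference, 1.7 kcal/mol, is outside the margin.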